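This case pairs a nitrile imine with a monosubstituted alkene, and the groups on the reacting atoms can be read directly from the drawn reaction: `[CH:7]#[N+:2][NH-:1].C1CC1[CH:8]=[CH2:4]>>C1CC1[C@@H:8]1[CH:7]=[N:2][NH:1][CH2:4]1`. In the nitrile imine `[CH:7]#[N+:2][NH-:1]` the chain runs from C7 through N2 to N1. C7 carries one hydrogen and is triply bonded to N2, N2 bears the formal positive charge, and N1 carries one hydrogen and the formal negative charge. No other substituent stands on these three atoms. In the alkene `[CH2:4]=[CH:8]C1CC1` the two ends of the double bond C8-C4 differ: C8 carries one hydrogen and a cyclopropyl group, whereas C4 is a methylene end with two hydrogens.

The product `[CH:7]1=[N:2][NH:1][CH2:4][C@@H:8]1C1CC1` is a five-membered ring with the atoms C7, N2, N1, C4 and C8 in that order. Reading round it, C7 is joined to C8, the carbon with the cyclopropyl group, and N1 is joined to the methylene carbon C4. The carbon end of the three-atom chain has therefore met the substituted alkene carbon, and the nitrogen end has met the methylene end. C7 keeps its hydrogen and now has a double bond to N2, and N1 keeps its hydrogen. The bond N2-N1 is drawn single on both sides. The product carries no formal charge. C8 bears four different groups, and the product is drawn as one of its two mirror forms. The three-membered ring of the cyclopropyl group appears in the product as it does in the alkene, and none of its bonds is among those that change.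

Both new bonds, C7-C8 and N1-C4, belong to the same step, and at its saddle point the reacting atoms form a ring of five atoms. What remains is the height of that saddle point, which no drawing gives.

Each number in a solvent rests on single points at the gas-phase geometries, in electronic energy at B3LYP-D3(BJ)/def2-SVP, and is set against the gas phase; the barrier is counted from the complex of the two partners; up to 0.5 kcal/mol counts as about the same. The calculation gives this step a barrier of 12.3 kcal/mol in the gas phase. For acetonitrile, the conductor-like model raises the barrier by 0.8 kcal/mol; SMD raises it by 0.3 kcal/mol: the second counts as about the same as in the gas phase. For toluene, the conductor-like model raises the barrier by 0.5 kcal/mol; SMD raises it by 0.1 kcal/mol: both count as about the same as in the gas phase. Acetonitrile and toluene leave the barrier about where the other does, 0.3 kcal/mol apart, both in the conductor-like model. The charges are IAO charges. The labelled atoms are C7, N2 and N1 of the nitrile imine and C8 and C4 of the alkene: C7-C8 and N1-C4 form, C7-N2 drops to a double bond and C8-C4 drops to a single bond. At the transition state the labelled atoms bear 0.22 e less charge, signs aside, than at the reactant end of the path. Of every 100 steps computed alike whose labelled atoms bear over 0.10 e less charge, signs aside, at the transition state, acetonitrile in the conductor-like model lowers the barrier in 31, leaves it about the same in 35 and raises it in 34: this step is one of the 34 with the higher barrier; in SMD acetonitrile leaves this step's barrier about the same.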